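`CCCO[CH:7]=[O:6]`

The bonds change within a ring of three atoms at the saddle point: C7, O6 and the migrating hydrogen H7. In the reactant `CCCO[CH:7]=[O:6]` the formyl carbon C7 carries H7, is drawn with a double bond to O6, and is joined through the ester oxygen to the propyl chain. In the product `CCC[O+]=[C-:7][OH:6]` the hydrogen sits on O6, and C7 is drawn with a formal negative charge beside a positively charged ester oxygen. Reading the two structures against each other, C7-H7 breaks and O6-H7 forms, while C7-O6 drops to a single bond and the bond from C7 to the ester oxygen rises to a double bond as drawn. The propyl chain is drawn the same on both sides and takes no part in the change. The whole event is thus a shift of one hydrogen between two neighbouring atoms, written as `CCCO[CH:7]=[O:6]>>CCC[O+]=[C-:7][OH:6]`.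

What the structures leave open is the cost. How high does the saddle point of this hydrogen shift lie above the formate ester? How high does the product lie above it? And how far do these answers move when the same stationary points are evaluated with other functionals and another basis set? A convention is needed before any energy is quoted: the level is B3LYP-D3(BJ)/def2-SVP in the gas phase and the energies are given in electronic energy, unless something else is named; a barrier is counted from the minimum at the reactant end of the path.

On its own geometries the calculation gives a barrier of 80.6 kcal/mol in electronic energy above the minimum at the reactant end of the path at B3LYP-D3(BJ)/def2-SVP in the gas phase. For the product side it gives a reaction energy of 46.5 kcal/mol in electronic energy between the minima at the two ends of the path at B3LYP-D3(BJ)/def2-SVP in the gas phase.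

The nearest variant by name is the same functional with the dispersion correction left out. Here the calculation gives a barrier of 80.5 kcal/mol in electronic energy above the minimum at the reactant end of the path at B3LYP/def2-SVP//B3LYP-D3(BJ)/def2-SVP in the gas phase, along with a reaction energy of 46.4 kcal/mol in electronic energy between the minima at the two ends of the path at B3LYP/def2-SVP//B3LYP-D3(BJ)/def2-SVP in the gas phase. As for the correction itself, at B3LYP-D3(BJ)/def2-SVP, in electronic energy, the D3(BJ) dispersion term moves the barrier, counted from the minimum at the reactant end of the path, by 0.1 kcal/mol, which counts as about the same.

The next level changes functional and basis set in one move. The calculation then gives a barrier of 79.7 kcal/mol in electronic energy above the minimum at the reactant end of the path at M06-2X/def2-TZVP//B3LYP-D3(BJ)/def2-SVP in the gas phase. The accompanying value for the products is a reaction energy of 43.2 kcal/mol in electronic energy between the minima at the two ends of the path at M06-2X/def2-TZVP//B3LYP-D3(BJ)/def2-SVP in the gas phase. Set against the starting level, going from B3LYP-D3(BJ)/def2-SVP to M06-2X/def2-TZVP//B3LYP-D3(BJ)/def2-SVP, in electronic energy in the gas phase, moves the barrier, counted from the minimum at the reactant end of the path, by 0.9 kcal/mol, which counts as about the same.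

The remaining level keeps that basis set and exchanges the functional once again. For it the calculation gives a barrier of 78.1 kcal/mol in electronic energy above the minimum at the reactant end of the path at ωB97M-V/def2-TZVP//B3LYP-D3(BJ)/def2-SVP in the gas phase, and a reaction energy of 42.4 kcal/mol in electronic energy between the minima at the two ends of the path at ωB97M-V/def2-TZVP//B3LYP-D3(BJ)/def2-SVP in the gas phase. What is shown concerns these four levels and this one hydrogen shift only, and for the final comparison going from B3LYP-D3(BJ)/def2-SVP to ωB97M-V/def2-TZVP//B3LYP-D3(BJ)/def2-SVP, in electronic energy in the gas phase, lowers the barrier, counted from the minimum at the reactant end of the path, by 2.4 kcal/mol.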